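What could the forecaster see, and what stayed hidden from it? It could see the structures, the bonds that change, the level and the medium, and it could see no number of the calculation. The reaction as drawn is `[CH:4]#[N+:3][NH-:1].C[C:7]#[C:2]c1cccc(C#N)c1>>C[c:7]1[nH:1][n:3][cH:4][c:2]1-c1cccc(C#N)c1`. As drawn, from left to right, this step is a 1,3-dipolar cycloaddition of a nitrile imine to an alkyne. Partner A is `[CH:4]#[N+:3][NH-:1]`, which bears N1, N3 and C4, and partner B is `C[C:7]#[C:2]c1cccc(C#N)c1`, which bears C2 and C7. In the drawing, C2 bears the cyanophenyl ring and C7 bears the methyl group. C4-C2 and N1-C7 are the two new bonds, and they close the five-membered ring of the product.

The forecaster reasoned that only pi bonds would turn into sigma bonds here, and it expected a strongly exothermic step. The forecaster concluded that such a step would have an early transition state. The forecaster assumed that C4 would carry the larger frontier-orbital coefficient. It reasoned that C4-C2 should be the shorter of the two forming bonds at the saddle point, and it expected N1-C7 to stay clearly longer. The forecaster thought that the cyano group should lower the frontier orbitals of partner B through induction. It reasoned that this would help a dipole with a high-lying occupied orbital. The forecaster judged that the methyl and aryl groups would resist the approach only mildly. The forecaster inferred a definite barrier above the complex of the two partners from these points.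

How many stages does the path have? The path has a single stage, and its saddle point carries a single imaginary frequency of 390i cm-1. What must be known next is the distance across each forming bond. The calculation places C4-C2 at 2.32 Å at the transition state. The forecast of 2.22 Å for C4-C2 proved 0.10 Å too short, which counts as a hit. At the other end of partner A, the optimised structure holds N1-C7 at 2.39 Å. The forecast of 2.50 Å for N1-C7 proved 0.11 Å too long, which counts as a hit. What should those distances be set against? The finished ring has C4-C2 at 1.43 Å at the product end of the path and N1-C7 at 1.36 Å.

A distance is one measure, and the next question needs another: the bond orders are of Wiberg's kind, in the IAO basis and the charges are IAO charges, at B3LYP-D3(BJ)/def2-SVP. The forming bonds stand at a bond order of 0.23 for C4-C2 at the transition state and a bond order of 0.20 for N1-C7. The bonds already present carry a bond order of 1.49 for N3-N1, a bond order of 2.14 for C4-N3 and a bond order of 2.50 for C2-C7. How much of the whole change has been made by this point? C4-C2 has made 17% of its change in bond order, and N1-C7 has made 16% of its change in bond order. The two forming bonds have made 17% of their change in bond order on average. As for the position of the saddle point, the blind forecast that the transition state would be early holds: the saddle point is early. Has charge passed between the partners by then? Partner A has given up 0.05 e of charge at the transition state, and partner B has taken up 0.05 e of charge at the transition state.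

Energies come next, and their terms have to be fixed before any is named: the level is ωB97M-V/def2-TZVP//B3LYP-D3(BJ)/def2-SVP in the gas phase, the energies are given in electronic energy and a barrier is counted from the complex of the two partners, unless something else is named. How much does the whole step release? The calculation arrives at a reaction energy of -105.3 kcal/mol between the minima at the two ends of the path, in electronic energy at ωB97M-V/def2-TZVP//B3LYP-D3(BJ)/def2-SVP in the gas phase. What does it cost to bend each partner into shape for the saddle point? The electronic distortion energy of partner B at B3LYP-D3(BJ)/def2-SVP in the gas phase, 8.7 kcal/mol, is smaller than that of partner A, 10.9 kcal/mol. What do the bent partners recover from each other? The answer is an electronic interaction energy of -11.8 kcal/mol between the two distorted partners at the transition state at B3LYP-D3(BJ)/def2-SVP in the gas phase. The 10.9 kcal/mol of electronic energy to distort partner A, the 8.7 kcal/mol of electronic energy to distort partner B and the electronic interaction energy of -11.8 kcal/mol between them add up to the barrier of 7.8 kcal/mol in electronic energy above the separated molecules at B3LYP-D3(BJ)/def2-SVP in the gas phase. One height remains to be asked for, and the climb from the complex comes out as a 14.5 kcal/mol barrier above the complex of the two partners, in electronic energy at ωB97M-V/def2-TZVP//B3LYP-D3(BJ)/def2-SVP in the gas phase. The blind forecast of 12.5 kcal/mol for the barrier in electronic energy above the complex of the two partners at ωB97M-V/def2-TZVP//B3LYP-D3(BJ)/def2-SVP in the gas phase proved 2.0 kcal/mol too low, which counts as a hit.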